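Let us take this case slowly, and you keep your eyes on the drawing. One molecule is ethane, `C[CH3:4]`. C4 is a methyl carbon in the labelled drawing: it carries a methyl group, the named hydrogen H4 and two further hydrogens. The other molecule is `[H]/N=[C-:7]/[NH+:3]=[N:2]\[H]`. What sits on C7? It bears a formal negative charge, it is doubly bonded to an imine nitrogen that carries a hydrogen, and it is singly bonded to N3. N3 bears the formal positive charge and one hydrogen, and it is drawn with a double bond to N2. N2 is the chain end and carries one hydrogen of its own.

Now look at the product, `[H]/N=[C:7](/[NH:3][NH2:2])[CH2:4]C`. C7 holds the ethyl group through C4, and N2 holds the former H4. Read the bond changes off that. C4-C7 forms. N2-H4 forms. C4-H4 breaks. The bond N3-N2 drops to a single bond in the drawing. The formal charges on C7 and N3 are gone in the product.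

What is open, then? You have three questions. Where on the path does the transition state lie? Do the bonds change in one go or in separate stages? How high is the barrier?

Two conventions come next, each said once. For the bonds, by bond order is meant the Wiberg bond order in the IAO basis. For the energies, energies are given in electronic energy at B3LYP-D3(BJ)/def2-SVP in the gas phase, unless something else is named, and a barrier is counted from the complex of the two partners.

Start at the reactant end and look at three things: the gap between C4 and C7, the gap between N2 and H4, and the bond that still holds H4 on C4. The calculation finds that at 1% of the stretch of the path in which the bonds change the electronic energy at B3LYP-D3(BJ)/def2-SVP in the gas phase is 9.2 kcal/mol above the complex of the two partners, with C4-C7 at 2.65 Å (bond order 0.04), N2-H4 at 1.92 Å (0.06), C4-H4 at 1.10 Å (0.90).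

Where is the top of the climb? In the computed path, the transition state comes at 38% of the stretch of the path in which the bonds change. What do the same three contacts look like there? You find that at 38% of the stretch of the path in which the bonds change the electronic energy at B3LYP-D3(BJ)/def2-SVP in the gas phase is 23.4 kcal/mol above the complex of the two partners, with C4-C7 at 2.35 Å (bond order 0.27), N2-H4 at 1.40 Å (0.38), C4-H4 at 1.31 Å (0.55). And judged by how far the bond changes have come, the transition state is early.

How high is that, stated as a barrier? The path's own level has a barrier in electronic energy above the complex of the two partners at B3LYP-D3(BJ)/def2-SVP in the gas phase that comes to 23.4 kcal/mol. Beside it stands a barrier in electronic energy above the complex of the two partners at ωB97M-V/def2-TZVP//B3LYP-D3(BJ)/def2-SVP in the gas phase that comes to 22.9 kcal/mol.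

Now the question of stages. Each bond has a midpoint of its own change, and you can read them one by one. For the bond to carbon, C4-C7 reaches half of its change at 48% of the stretch of the path in which the bonds change. For the hydrogen on its way, N2-H4 reaches half of its change at 41% of that stretch, and C4-H4 reaches half of its change at 40% of that stretch. As for the shape of the whole, along the path the bonds change in one stage.

One look remains, at the product end. Ask where H4 now sits, and how close C4 has come to C7. There, at 95% of the stretch of the path in which the bonds change the electronic energy at B3LYP-D3(BJ)/def2-SVP in the gas phase is 28.4 kcal/mol below the complex of the two partners, with C4-C7 at 1.87 Å (bond order 0.85), N2-H4 at 1.02 Å (0.90), C4-H4 at 2.12 Å (0.02).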